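`C[C:8]1=[CH:6][CH2:1][S:5](=O)(=O)[CH2:4][CH:7]=[C:3]1c1cc(F)cc(F)c1`

Which bonds have to be made and broken around S5, C1 and C4? Read the reaction from left to right: `C[C:8]1=[CH:6][CH2:1][S:5](=O)(=O)[CH2:4][CH:7]=[C:3]1c1cc(F)cc(F)c1>>C/[C:8]([CH:6]=[CH2:1])=[C:3](\c1cc(F)cc(F)c1)[CH:7]=[CH2:4].O=[S:5]=O`. As drawn, from left to right, this step is a cheletropic loss of sulfur dioxide from a 2,7-dihydrothiepine 1,1-dioxide to a hexa-1,3,5-triene whose middle double bond is cis along the chain. In the triene that forms, the chain runs cis through the middle double bond, so the two other groups on that bond, one of them a methyl group, stand cis to each other; whether the bond is labelled E or Z depends only on the priority ranks of its groups.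

What do you have on the left? A seven-membered ring of S5, C1, C6, C8, C3, C7 and C4, with sulfur as its one heteroatom. S5 carries two oxygen atoms, each doubly bonded, and its two ring neighbours are the methylene carbons C1 and C4. C1 is bonded to C6 and C4 to C7, and C6 and C7 each carry one hydrogen. The double bonds are C6-C8 and C3-C7, and a single bond joins C8 to C3. What sits on C8 and C3? C8 bears a methyl group, and C3 bears a phenyl ring with two fluorine atoms, each meta to the ring carbon bonded to C3.

Now, what changes? C1-S5 breaks and C4-S5 breaks, and S5 leaves with its two oxygen atoms as sulfur dioxide. No bond forms between atoms that were apart in the reactant. C1-C6 rises to a double bond, C7-C4 rises to a double bond, and C8-C3 rises to a double bond. C6-C8 drops to a single bond, and C3-C7 drops to a single bond. On the right, C1 and C4 are the two methylene ends of an open chain of six carbons.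

Nothing was optimised in a solvent model: the gas-phase geometries are kept, and the energy in such a model is computed on them as they are; the zero of every barrier is the reactant at its lowest located minimum; barriers are told in electronic energy, at B3LYP-D3(BJ)/def2-SVP. This step's barrier is 23.2 kcal/mol in the gas phase and 24.0 kcal/mol in a conductor-like polarizable continuum model of toluene, a shift of +0.8 kcal/mol with the change of medium. In the class as counted, 137 steps, the barrier shifts by a median of +0.6 kcal/mol, in eight of ten steps by +0.1 kcal/mol to +0.8 kcal/mol; this step, itself counted, lies at the upper edge of that span. Where a further step of this class comes in, the barrier in the gas phase plus 0.6 kcal/mol serves as the estimate of the one in the conductor-like model of toluene, the margin being 0.5 kcal/mol, the span's greatest distance from the median; no error of a continuum model is in that margin, only the spread of the shift; more than half of the median shift is margin here (0.5 kcal/mol of 0.6 kcal/mol): the direction carries to a further step, the size much less so. For the step at hand, 23.2 kcal/mol plus 0.6 kcal/mol gives 23.8 kcal/mol; the barrier computed in the conductor-like model of toluene is 24.0 kcal/mol; the two lie 0.2 kcal/mol apart, inside the margin; the barrier in the gas phase, left as it is, lies 0.8 kcal/mol from the value computed in the conductor-like model of toluene. On the same geometries the more reliable ωB97M-V/def2-TZVP gives this step a gas-phase barrier of 40.2 kcal/mol.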